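On the left of `Fc1ccc([N:9]=[N+:7]=[N-:2])cc1.NC(=O)[CH:4]=[CH2:8]>>NC(=O)[C@H:4]1[N:2]=[N:7][N:9](c2ccc(F)cc2)[CH2:8]1`, N9 of the azide bears a para-fluorophenyl ring, C4 of the alkene bears a carboxamide group and one hydrogen, and C8 is a methylene end. The step drawn here, read from left to right, is a 1,3-dipolar cycloaddition of an azide to an alkene.

The two molecules on the left are para-fluorophenyl azide and acrylamide. The azide is a chain of three nitrogen atoms, running from N9 through N7 to the terminal N2, with a formal positive charge on N7 and a formal negative charge on N2. Acrylamide is a two-carbon alkene, C4 and C8, whose carboxamide group stands on C4. The right side holds one molecule, a triazoline, and its five-membered ring contains C4, N2, N7, N9 and C8. This product carries no formal charges. N9-C8 forms and joins the aryl-bearing nitrogen to the methylene end. N2-C4 forms and joins the terminal nitrogen to the amide-bearing carbon. C8-C4 drops to a single bond, and N9-N7 drops to a single bond. The one double bond of the ring lies between N2 and N7. No pair of atoms bonded on the left is parted on the right. In the product, C4 has four different substituents: hydrogen, the carboxamide group, N2 and C8. It is a stereocentre, drawn as one configuration. C8 keeps its two hydrogens, and the fluorine stays para to N9 on the aryl ring.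

The geometries come from B3LYP-D3(BJ)/def2-SVP and stay the same at both levels; the comparison is of electronic energies in the gas phase; by reaction energy is meant the difference between the separate, relaxed molecules of the two sides. This step's reaction energy is -25.0 kcal/mol at B3LYP/def2-SVP and -31.2 kcal/mol at B3LYP-D3(BJ)/def2-SVP, a shift of -6.2 kcal/mol. For this class (636 counted steps), the shift has its median at -7.5 kcal/mol; -9.2 kcal/mol to -6.0 kcal/mol holds eight of ten; this step, one of those counted, lies inside that span. On a further step of the class, take 7.5 kcal/mol off the value at B3LYP/def2-SVP, and the result estimates its reaction energy at B3LYP-D3(BJ)/def2-SVP, with a margin of 1.7 kcal/mol, that span's farthest reach from its median; it is the shift's spread that the margin measures: how near either level comes to the true value is another matter. For this step the rule yields -25.0 kcal/mol less 7.5 kcal/mol, that is -32.5 kcal/mol; the calculation at B3LYP-D3(BJ)/def2-SVP has -31.2 kcal/mol, a gap of 1.3 kcal/mol, inside the margin.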